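The forecaster could see the two drawn molecules, the product, the list of bonds that change, and the level and medium of the calculation; no energy, no length and no bond order was available to it. The reaction is `Cl[C:8]#[N+:5][O-:1].C[C:9](C)=[CH:6]C=O>>C[C:9]1(C)[C:8](Cl)=[N:5][O:1][C@H:6]1C=O`. To name the molecules, partner A is `[O-:1][N+:5]#[C:8]Cl`, which bears O1, N5 and C8, and partner B is `C[C:9](C)=[CH:6]C=O`, which bears C6 and C9. As drawn, C8 carries the chlorine and is triply bonded to N5, which has a formal positive charge, while O1 has the formal negative one. In partner B, C9 carries two methyl groups and C6 carries a hydrogen and the aldehyde group. Two bonds form: C8-C9 closes and O1-C6 closes. The product is a five-membered ring that holds one oxygen and one nitrogen next to each other. The reacting atoms make a ring of five atoms at the saddle point, with the aldehyde's carbonyl group s-cis to the C9-C6 double bond.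

The forecaster reasoned, mistakenly, that the carbon end of partner A would act as the nucleophilic end and the oxygen end as the electrophilic one; in a nitrile oxide the oxygen is the nucleophilic end and the carbon the electrophilic one. It reasoned that conjugation with the aldehyde should leave C9 poor in electrons and C6 comparatively rich. The forecaster concluded that this pairing should let the carbon-carbon contact be the tighter of the two. The two methyl groups on C9 were expected to hamper the approach of C8, and this should stretch that contact somewhat and add to the barrier. The forecaster thought that additions of this kind should be easy in themselves. It reasoned that the methyl groups and the loss of the weak binding in the starting complex would push the barrier up. Both new contacts were expected to stay long compared with their final lengths, and the alkene was expected to be only partly pyramidalised. The forecaster inferred that the saddle point would lie early on the path.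

Geometry comes before energy. The optimised saddle point, identified by a single imaginary frequency of 360i cm-1, shows C8-C9 measuring 2.22 Å at the transition state. The forecast of 2.25 Å for C8-C9 was 0.03 Å too long, which counts as a hit. The same bond ends as C8-C9 measuring 1.52 Å at the product end of the path. The second contact appears as O1-C6 measuring 2.43 Å at the transition state. On this oxygen-carbon distance, the forecast of 2.40 Å for O1-C6 was 0.03 Å too short, which counts as a hit. In the ring it finishes as O1-C6 measuring 1.44 Å at the product end of the path.

For the energies a convention is needed: energies are given in electronic energy at ωB97M-V/def2-TZVP//B3LYP-D3(BJ)/def2-SVP in the gas phase, unless something else is named, and a barrier is counted from the complex of the two partners. The split into fragments is available from the separated molecules: the 14.3 kcal/mol of electronic energy to distort partner A, the 5.3 kcal/mol of electronic energy to distort partner B and the electronic interaction energy of -15.1 kcal/mol between them add up to the barrier of 4.5 kcal/mol in electronic energy above the separated molecules at B3LYP-D3(BJ)/def2-SVP in the gas phase. From the complex, the calculation finds a barrier of 14.0 kcal/mol in electronic energy above the complex of the two partners at ωB97M-V/def2-TZVP//B3LYP-D3(BJ)/def2-SVP in the gas phase. The blind forecast of 17.0 kcal/mol for the barrier in electronic energy above the complex of the two partners at ωB97M-V/def2-TZVP//B3LYP-D3(BJ)/def2-SVP in the gas phase was 3.0 kcal/mol too high. The ring closure ends with a reaction energy of -52.3 kcal/mol in electronic energy between the minima at the two ends of the path at ωB97M-V/def2-TZVP//B3LYP-D3(BJ)/def2-SVP in the gas phase.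

What remains is how far the bonding has changed at the saddle point. For this, charges are IAO charges and bond orders are Wiberg bond orders in the IAO basis, at B3LYP-D3(BJ)/def2-SVP. By this count C8-C9 has covered 29% of the way to its product bond order at the transition state, and O1-C6 has covered 18% of the way to its product bond order. Within the two partners the saddle point has a C8-N5 bond order of 2.04, a C9-C6 bond order of 1.52 and an O1-N5 bond order of 1.43. Over both new bonds, the two forming bonds have made 23% of their change in bond order on average. As to the position on the path, the blind forecast that the transition state would be early holds: this is an early transition state.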